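What a forecaster could see of this step was limited to the drawing, the bonds that change, the level of theory, the medium and the question asked. No number of the calculation was in its hands, so neither an energy nor a distance at the saddle point was available to it. The step is drawn as `CC(C)/[CH:6]=[S+:2]/[O-:8].c1coc([CH:1]=[CH2:7])c1>>CC(C)[C@H:6]1[S:2][O:8][CH2:7][C@H:1]1c1ccco1`. The step drawn here, read from left to right, is a 1,3-dipolar cycloaddition of a sulfine (a thiocarbonyl oxide) to an alkene. Partner A is `CC(C)/[CH:6]=[S+:2]/[O-:8]`, which bears S2, C6 and O8, and partner B is `[CH2:7]=[CH:1]c1ccco1`, which bears C1 and C7.

In partner A the sulfur S2 is drawn with a double bond to C6 and a single bond to O8, with a formal positive charge on sulfur and a formal negative charge on oxygen. C6 carries an isopropyl group and one hydrogen. In partner B the vinyl group is attached to the furan ring through C1, and C7 is its terminal methylene carbon. As drawn, two bonds form, C6-C1 and O8-C7, and the product holds a five-membered ring made of C6, S2, O8, C7 and C1. C6-S2 and C1-C7 drop to single bonds. In that ring S2 is bonded to C6 and O8 and bears no formal charge, the isopropyl group remains on C6, and the furan ring remains on C1.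

The forecaster judged O8 to be the nucleophilic end of the sulfine. It judged C7 to be the terminal, polarizable end of the vinyl group. The forecaster expected O8-C7 to be well formed at the transition state. It reasoned that C6-C1 would stay long, with C1 substituted and stabilized by the furan ring. The forecaster thought the isopropyl group on C6 would push the carbon end of the sulfine away. For the barrier, the forecaster judged the sulfine a reasonably reactive dipole and the alkene unactivated. It reasoned that the cost would lie in bending both partners and in losing the conjugation of the sulfine. The forecaster concluded that the transition state would be central, since O8-C7 should be substantially formed and the ring should be only partly closed.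

For the energies, barriers are counted from the complex of the two partners; unless something else is named they are given in free energy (low modes after Grimme, 1 M), in the gas phase, at ωB97M-V/def2-TZVP//B3LYP-D3(BJ)/def2-SVP. The calculation gives a barrier in free energy (low modes after Grimme, 1 M) above the complex of the two partners at ωB97M-V/def2-TZVP//B3LYP-D3(BJ)/def2-SVP in the gas phase that comes to 25.7 kcal/mol. The blind forecast of 22.0 kcal/mol for the barrier in free energy (low modes after Grimme, 1 M) above the complex of the two partners at ωB97M-V/def2-TZVP//B3LYP-D3(BJ)/def2-SVP in the gas phase came out 3.7 kcal/mol too low. For the step from end to end it finds a -18.6 kcal/mol reaction energy in free energy (low modes after Grimme, 1 M) between the minima at the two ends of the path at ωB97M-V/def2-TZVP//B3LYP-D3(BJ)/def2-SVP in the gas phase. The path runs in one stage.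

How close do the two pairs of atoms come at the saddle point? The reacting atoms form a ring of five atoms in an endo transition state. The optimised structure has C6-C1 measuring 2.33 Å at the transition state. The forecast of 2.55 Å for C6-C1 came out 0.22 Å too long. At the other new bond the same structure has O8-C7 measuring 1.98 Å. The forecast of 2.05 Å for O8-C7 came out 0.07 Å too long, which counts as a hit. The product ring has C6-C1 measuring 1.56 Å at the product end of the path and O8-C7 measuring 1.42 Å.

For the bonding itself, the charges are IAO charges and the bond orders are of Wiberg's kind, in the IAO basis, at B3LYP-D3(BJ)/def2-SVP. How far, on that measure, have the new bonds come at the saddle point? The computed structure has a C6-C1 bond order of 0.32 at the transition state and an O8-C7 bond order of 0.43. C6-C1 has covered 33% of the way to its product bond order, and O8-C7 has covered 44% of the way to its product bond order. Among the bonds present in the partners, the same structure has a C6-S2 bond order of 1.33, a C1-C7 bond order of 1.43 and an S2-O8 bond order of 1.10.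

How much charge has passed between the partners at this point? Partner A has taken up 0.05 e of charge at the transition state, and partner B has given up 0.05 e of charge at the transition state.

Where, then, does the saddle point stand on the path? On average the two forming bonds stand at 39% of their change in bond order at the transition state. The blind forecast that the transition state would be central does not hold: the saddle point is early.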